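Let us put the two structures on the board, `C/[C:2](O)=[C:3](/N)N[C:7](N)=[O:1]` on the left and `C[C:2]1(O)[O:1][C:7]2(N)N[C:3]21N` on the right, and begin where the forecaster began. The forecaster reasoned that this is a four-center addition of the carbon-carbon double bond across the urea carbonyl group. That much we can follow with the pen. C7-C3 forms and C2-O1 forms, and the four reacting atoms C2, C3, C7 and O1 close a ring of four. C3 and C7 are already joined through the bridging nitrogen, so a ring of three atoms appears beside the ring of four, and the two rings share the new carbon-carbon bond. C2 keeps its methyl and hydroxyl groups, C3 keeps its amino group, and C7 keeps its own amino group.

From that product the forecaster argued toward the position of the saddle point. It reasoned that a delocalized urea and a conjugated alkene would be traded for saturated bonds in two small fused rings. The step should therefore cost energy, and the transition state was expected to look like the bicyclic product.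

Next came the two new bonds. The forecaster pictured C3 as the electron-rich end of the alkene, since it carries an amino group and the urea nitrogen, but that reasoning is mistaken: such donors enrich the far carbon, here C2. The forecaster pictured C7 as the electrophilic carbon of the carbonyl group. The carbon-carbon contact was therefore expected to be rather short at the saddle point. The forecaster thought that C2 would be slow to accept the carbonyl oxygen until charge had built up. The carbon-oxygen contact was therefore expected to be the longer of the two, though already engaged in bonding.

For the height of the barrier, the forecaster argued that a four-center closure of this kind would lack a pathway with good overlap. It reasoned that the costly product would push the barrier up, and that the absence of a medium would leave any charge separation along the way unsupported.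

Now we turn to the calculation, geometry before energy. The saddle point it locates has C7-C3 at 1.93 Å and C2-O1 at 1.52 Å at the transition state. For reference, the finished bicycle has C7-C3 measuring 1.48 Å at the product end of the path and C2-O1 measuring 1.46 Å. To ask how far each bond has come we need a convention: charges are IAO charges and bond orders are Wiberg bond orders in the IAO basis, at B3LYP-D3(BJ)/def2-SVP. With that fixed, the bond order of C2-O1 at the transition state, 0.78, is larger than that of C7-C3, 0.41. In terms of progress, C7-C3 has covered 46% of the way to its product bond order at the transition state, while C2-O1 has covered 88% of the way to its product bond order. As for the sequence, along the path C7-C3 lags behind C2-O1, and the path runs in one stage.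

The charges on the two alkene carbons deserve a line on the board as well. The calculation starts from C3 with a charge of 0.13 e at the reactant end of the path and C2 with a charge of 0.15 e. At the saddle point it gives C3 with a charge of -0.15 e at the transition state and C2 with a charge of 0.39 e.

Then the energies, and again a convention comes in front: barriers are counted from the minimum at the reactant end of the path; unless something else is named they are given in electronic energy, in the gas phase, at ωB97M-V/def2-TZVP//B3LYP-D3(BJ)/def2-SVP. The calculation gives a barrier of 77.1 kcal/mol in electronic energy above the minimum at the reactant end of the path at ωB97M-V/def2-TZVP//B3LYP-D3(BJ)/def2-SVP in the gas phase. For the step as a whole it gives a reaction energy of 50.1 kcal/mol in electronic energy between the minima at the two ends of the path at ωB97M-V/def2-TZVP//B3LYP-D3(BJ)/def2-SVP in the gas phase.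

That leaves the reckoning, item by item. On the position of the saddle point: the blind forecast that the transition state would be late holds: the saddle point is late. On the carbon-carbon distance: the blind forecast of 1.85 Å for C7-C3 at the transition state came out 0.08 Å too short, which counts as a hit. On the carbon-oxygen distance: the forecast of 2.10 Å for C2-O1 came out 0.58 Å too long. On the barrier: the blind forecast of 52.0 kcal/mol for the barrier in electronic energy above the minimum at the reactant end of the path at ωB97M-V/def2-TZVP//B3LYP-D3(BJ)/def2-SVP in the gas phase came out 25.1 kcal/mol too low.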